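Start with what is drawn, and ask what it settles: `c1c(OC)cc(c(OC)c1)/[CH:9]=[CH:2]/C(=O)c1cccs1.[CH:7]1[CH:5]=[CH:1]C[CH:8]=1.c1(c(=O)c(c1Nc1ccccc1)=O)Nc1ccccc1>>c1ccc(s1)C(=O)[C@H:2]1[C@@H:1]2C[C@@H:8]([CH:7]=[CH:5]2)[C@@H:9]1c1cc(OC)ccc1OC.c1cc(Nc2c(Nc3ccccc3)c(=O)c2=O)ccc1`. This is a Diels-Alder reaction of an unsaturated carbonyl compound with a squaramide beside it. The substrate has a double bond between C9 and C2. C9 bears a dimethoxyphenyl ring, and C2 bears a ketone whose other side is a thiophene ring. The cyclopentadiene has its double bonds at C8-C7 and C5-C1. The diphenylsquaramide stands unchanged on both sides of the arrow. Comparing the two sides, C9-C8 and C2-C1 form, C9-C2 falls to a single bond, C8-C7 and C5-C1 each drop to a single bond, and C7-C5 becomes double. What the drawing leaves open is how high the barrier stands and how long the new bonds are at the transition state.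

The forecaster was given the structures, the changing bonds, the method and what was asked, but no number. The forecaster reasoned that the nitrogen-hydrogen groups of the diphenylsquaramide would draw electron density from the carbonyl and make C9 more electrophilic. The forecaster expected C9-C8 to be the shorter of the new bonds at the saddle point. C2-C1 should stay well beyond a symmetric value because C2 would carry growing enolate character. The forecaster reasoned that the dimethoxyphenyl group would limit how short C9-C8 could become since that group would hinder approach and lose its conjugation. The forecaster concluded with one length for each new bond.

The forecaster reasoned from a simple enone with cyclopentadiene as a base case. It argued that the aryl group on C9 would add cost through lost conjugation and hindrance. It thought the dimethoxyphenyl ring and the thienyl ketone would make the acceptor less electrophilic, and it assumed that the diphenylsquaramide would take some of that cost back. The forecaster concluded with one figure for the barrier.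

What can test all this? OrbMol v2 (a neural network potential) produced the structures and energies. The potential imitates ωB97M-V with def2-TZVPD. Energies and geometries both include a correction from a small network taught on similar steps at the potential's target DFT level. Numbers mean gas-phase electronic energy, measured from the reactant-side minimum; at the reactant end the molecules form a single complex.

How long is C9-C8 in the transition state? The optimised structure has C9-C8 at 2.02 Å at the transition state; the guess of 2.10 Å for C9-C8 lay 0.08 Å too long. And C2-C1? The same structure has a C2-C1 separation of 2.42 Å at the saddle point. The guess of 2.50 Å for C2-C1 lay 0.08 Å too long. Do the two differ? C9-C8 in the transition state, 2.02 Å, is shorter than C2-C1, 2.42 Å. For scale, the product shows C9-C8 measuring 1.57 Å in the path's last minimum and a C2-C1 distance of 1.56 Å at the end of the path.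

Distances alone say little about the electrons, so a second measure is needed. Wiberg bond orders come from GFN2-xTB. The new bonds show a C9-C8 bond order of 0.42 in the transition structure and a C2-C1 bond order of 0.21. What of the bonds present in the reactants? The substrate's alkene carbons show a C9-C2 bond order of 1.36 in the transition structure. The cyclopentadiene ring has a C8-C7 bond order of 1.39, a C7-C5 bond order of 1.40 and a C5-C1 bond order of 1.50.

Now the energies. What does the step give back overall? The calculation yields an energy of reaction of -16.0 kcal/mol from one end of the path to the other, with the products together as one complex. Last, how high is the climb? The answer is a barrier that comes to 23.4 kcal/mol. The blind forecast of 17.0 kcal/mol for the barrier came out 6.4 kcal/mol too low. Just one starting arrangement and conformer of the partners was followed. Not drawn is a hydrogen bond at all three points, from a hydrogen on nitrogen of the diphenylsquaramide to a carbonyl oxygen (two bonds from C2). Not drawn is a hydrogen bond at the start and at the saddle point, from another hydrogen on nitrogen of the diphenylsquaramide to a carbonyl oxygen of the substrate (two bonds from C2). The carbonyl group on the alkene lies under the diene (endo), and the other approach is not told here.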